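On the sulfine `C[C:3](C)=[S+:6][O-:1]`, two methyl groups sit on C3, the carbon of the carbon-sulfur double bond, and S6 carries O1. On the alkyne `C[Si](C)(C)[C:7]#[CH:2]`, a trimethylsilyl group sits on C7 and a single hydrogen sits on the terminal carbon, C2. The step as drawn is `C[C:3](C)=[S+:6][O-:1].C[Si](C)(C)[C:7]#[CH:2]>>C[Si](C)(C)[C:7]1=[CH:2][C:3](C)(C)[S:6][O:1]1`. As drawn, from left to right, this step is a 1,3-dipolar cycloaddition of a sulfine (a thiocarbonyl oxide) to an alkyne. On the right-hand side stands one neutral molecule, `C[Si](C)(C)[C:7]1=[CH:2][C:3](C)(C)[S:6][O:1]1`, with a ring of five atoms: O1, C7, C2, C3 and S6. Every atom of the two starting molecules ends up in it. Two bonds form: C3-C2 joins the dimethyl carbon of the sulfine to the hydrogen-bearing end of the alkyne, and O1-C7 joins the sulfine oxygen to the silyl-bearing end. C3-S6 drops to a single bond. The triple bond C2-C7 drops to a double bond, which lies inside the ring. The formal plus charge on S6 and the formal minus charge on O1 are gone. C7 ends up bearing the trimethylsilyl group, O1 and C2, while C3 bears its two methyl groups, C2 and S6. Both levels are run on one set of geometries, from B3LYP-D3(BJ)/def2-SVP; a reaction energy is the difference between the separate, relaxed molecules of the two sides; electronic energies in the gas phase are used throughout. From B3LYP-D3(BJ)/def2-SVP to B3LYP-D3(BJ)/def2-TZVP this step's reaction energy goes from -53.7 kcal/mol to -35.1 kcal/mol, a shift of +18.6 kcal/mol. For this class (679 counted steps), the median shift is +19.0 kcal/mol and eight of ten fall between +17.7 kcal/mol and +20.7 kcal/mol; this step is among those counted and lies inside that span. With a further step of this class in hand, the class's rule gives its reaction energy at B3LYP-D3(BJ)/def2-TZVP as the one at B3LYP-D3(BJ)/def2-SVP plus 19.0 kcal/mol, allowing 1.7 kcal/mol (how far the span above reaches from its median); such a margin covers the move from one level to the other and says nothing of the error left at the second. Worked on this step, -53.7 kcal/mol plus 19.0 kcal/mol makes -34.7 kcal/mol; the value computed at B3LYP-D3(BJ)/def2-TZVP is -35.1 kcal/mol, a gap of 0.4 kcal/mol, inside the margin.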